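`C[C:5]1=[C:11](c2ccco2)[CH2:10][CH:1]=[CH:6][CH2:9]1>>C[c:5]1[c:11](-c2ccco2)[cH:10][cH:1][cH:6][cH:9]1.[H][H]`

`C[Si](C)(C)O[C:11]1=[C:5](C)[CH2:9][CH:6]=[CH:1][CH2:10]1>>C[Si](C)(C)O[c:11]1[c:5](C)[cH:9][cH:6][cH:1][cH:10]1.[H][H]`

As drawn, from left to right, either reaction is a loss of dihydrogen from a cyclohexa-1,4-diene to an arene.

In both reactions the same six-membered carbon ring reacts. C5 carries a methyl group and is double-bonded to C11; C11 is joined to the methylene carbon C10, and C10 to C1; C1 is double-bonded to C6; C6 is joined to the methylene carbon C9, and C9 is joined back to C5. C10 bears H10 and C9 bears H9, and these two carbons stand opposite each other across the ring. In each reaction H10-C10 and C9-H9 break and H10-H9 forms. The one group that differs stands on C11. In the 2-furyl member it is a furan ring, five-membered with one oxygen, bonded to C11 through the carbon next to that oxygen. In the trimethylsiloxy member it is an oxygen bonded to C11 and to a silicon that carries three methyl groups. C11 is a direct neighbour of C10, which gives up H10, and C5 stands between C11 and C9. The products are dihydrogen and a benzene ring, with the methyl group on C5 and the 2-furyl or trimethylsiloxy group on the adjacent C11.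

Both members' barriers are counted from the reactant at its lowest located minimum; the numbers compared are electronic energies in the gas phase; the geometries come from B3LYP-D3(BJ)/def2-SVP for both levels; a gap is called only where it is larger than 1.0 kcal/mol.

The 2-furyl member comes to a barrier of 48.1 kcal/mol at B3LYP/def2-SVP, the trimethylsiloxy member to one of 49.8 kcal/mol; between the two lies a gap of 1.7 kcal/mol, the 2-furyl member being the lower.

At B3LYP-D3(BJ)/def2-SVP the barrier is 45.9 kcal/mol for the 2-furyl member and 47.5 kcal/mol for the trimethylsiloxy member: the 2-furyl member has the lower one, by 1.6 kcal/mol.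

The barriers move by -2.2 kcal/mol for the 2-furyl member and by -2.3 kcal/mol for the trimethylsiloxy member between B3LYP/def2-SVP and B3LYP-D3(BJ)/def2-SVP; with its sign, as the trimethylsiloxy member's barrier less the 2-furyl member's, the gap reads +1.7 kcal/mol and then +1.6 kcal/mol: a move of 0.1 kcal/mol.

For the 107 pairs counted in this class, which 71 reactions make up, barriers move by 2.2 kcal/mol in the median, gaps by 0.1 kcal/mol, each taken without its sign; in eight of ten pairs the gap moves by 0.2 kcal/mol at most; the order that is called at B3LYP/def2-SVP, in 46 pairs, stands at B3LYP-D3(BJ)/def2-SVP in 43, is turned round in none and is too close to call in 3; this pair is among those counted.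

When a further pair of the class is taken up, the gap at B3LYP/def2-SVP stands for the gap at B3LYP-D3(BJ)/def2-SVP, give or take 0.2 kcal/mol in eight cases of ten; a single barrier is another matter: its median move, 2.2 kcal/mol, is at least twice the gap's, 0.1 kcal/mol; none of these numbers says how accurate either level is.

Here the gap moves by 0.1 kcal/mol and so lies within the 0.2 kcal/mol that eight of ten keep; and the order stands: the lower barrier is the 2-furyl member's at B3LYP/def2-SVP and at B3LYP-D3(BJ)/def2-SVP.

How often such an estimate holds was counted on some computed cases of the class; for further cases it may hold less often.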